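`[CH2:3]=[O+:9][O-:5].O=C1CCC[CH:7]=[C:8]1F`

C3-C8 and O5-C7 are the two bonds you have to make, and you can find their atoms in this reaction: `[CH2:3]=[O+:9][O-:5].O=C1CCC[CH:7]=[C:8]1F>>O=C1CCC[C@@H:7]2[O:5][O:9][CH2:3][C@:8]12F`. As drawn, from left to right, this step is a 1,3-dipolar cycloaddition of a carbonyl oxide to an alkene.

What are the partners? On the left you have `[CH2:3]=[O+:9][O-:5]`, in which the methylene carbon C3 is double-bonded to O9. O9 carries the formal plus charge, and the terminal oxygen O5 carries the formal minus charge. Beside it stands `O=C1CCC[CH:7]=[C:8]1F`, a six-membered ring ketone with one carbon-carbon double bond, C8 to C7. What sits on those two carbons? C8 bears a fluorine and is bonded directly to the ketone carbon, while C7 bears one hydrogen.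

Where does each new bond land? C3-C8 links the methylene carbon to the fluorine-bearing carbon, and O5-C7 links the terminal oxygen to the carbon with the hydrogen. Which bonds are gone? As drawn, none breaks outright: C3-O9 drops to a single bond, and C8-C7 drops to a single bond.

What do you get on the right? You get one molecule, `O=C1CCC[C@@H:7]2[O:5][O:9][CH2:3][C@:8]12F`, with two fused rings. A five-membered ring with two neighbouring oxygens shares an edge with the six-membered ketone ring. Both C7 and C8 are stereocentres in the drawn product, and the formal charges on O9 and O5 are gone.

The class is one in which two molecules become one; everything here is at B3LYP-D3(BJ)/def2-SVP in the gas phase, the geometries and harmonic frequencies too; both reaction energies are differences between the separate, relaxed molecules of the two sides, product side less reactant side. In electronic energy the reaction energy is -62.5 kcal/mol, with zero-point energy -57.8 kcal/mol: this step's correction comes to +4.7 kcal/mol. Every vibration keeps some energy even at absolute zero, its zero-point energy; where two molecules join, part of their translation and rotation turns into new vibrations, which add to the product side's zero-point energy. Whatever the class, over 22,029 computed steps in which two molecules become one, the largest with 28 non-hydrogen atoms, +4.5 kcal/mol is the median correction, and from +3.4 kcal/mol to +5.6 kcal/mol lie four in five; for a similar step of a class not counted here: add 4.5 kcal/mol to its electronic reaction energy; margin 1.1 kcal/mol. That count is mostly of cycloadditions, though, and a whole class of any kind can lie outside its margin. Set apart as this class, 241 counted steps show a median correction of +5.1 kcal/mol, with +4.5 kcal/mol to +5.5 kcal/mol for four in five; the step told here stands inside that range. For a further step of the class: add 5.1 kcal/mol to its electronic reaction energy to obtain the one with zero-point energy; margin 0.6 kcal/mol, as far as that range reaches from the median; neither margin says how accurate a reaction energy is at this level: each measures the spread of the correction. Worked on this step, the rule by the count of molecules gives -58.0 kcal/mol; computed: -57.8 kcal/mol; 0.2 kcal/mol apart, inside the count's margin of 1.1 kcal/mol. With the class's median instead, -62.5 kcal/mol plus 5.1 kcal/mol makes -57.4 kcal/mol, 0.4 kcal/mol away from the computed -57.8 kcal/mol, inside the class's margin of 0.6 kcal/mol; here the coarser rule comes nearer.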